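What does the barrier of this cycloaddition do when the chlorine at the end of the diene is swapped for a methyl group?

Start with the drawings, before any energy. The chloro diene is `C=C/C=C/Cl`, the methyl diene is `C=C/C=C/C`, and each meets the same dienophile, `C=CC(=O)C(F)(F)F`. The whole change for the chloro member is written `Cl/[CH:6]=[CH:8]/[CH:1]=[CH2:2].O=C(C(F)(F)F)[CH:9]=[CH2:3]>>O=C(C(F)(F)F)[C@@H:9]1[CH2:2][CH:1]=[CH:8][C@H:6](Cl)[CH2:3]1`, and the methyl member's `C/[CH:6]=[CH:8]/[CH:1]=[CH2:2].O=C(C(F)(F)F)[CH:9]=[CH2:3]>>C[C@@H:6]1[CH:8]=[CH:1][CH2:2][C@H:9](C(=O)C(F)(F)F)[CH2:3]1` carries the same labels. Look at where those labels fall. The varied group sits directly on C6, a carbon that gains a bond. At the other end of the diene, C2 is a methylene end. On the dienophile, C9 bears the ketone with its trifluoromethyl group, and C3 is a methylene end. Two bonds form: C2-C9 and C6-C3. C1-C8 rises to a double bond, while C2-C1, C8-C6 and C9-C3 each drop to a single bond. In both members the reacting atoms form a ring of six atoms at the transition state, on an endo path, with the ketone's carbonyl group s-cis to the reacting C9-C3 double bond.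

What could one guess from this alone? The forecaster reasoned that the difference between the members would be electronic. The forecaster reasoned that a methyl group on C6 would be a clean donor and would raise the diene's occupied frontier level. The forecaster argued that a chlorine on C6 would donate weakly through its lone pairs and withdraw strongly through the framework of single bonds. It expected the chloro diene to be less nucleophilic than the methyl diene and expected the methyl member to have the lower barrier. It also judged that both dienes would remain of the same broad type and guessed a gap from that.

Now for the calculation: what follows is electronic energy at ωB97M-V/def2-TZVP on geometries from B3LYP-D3(BJ)/def2-SVP in the gas phase wherever nothing else is named, with each barrier counted from the separated molecules. On the direction of the effect, the blind forecast that the methyl member would have the lower barrier holds: the barrier in electronic energy above the separated molecules at ωB97M-V/def2-TZVP//B3LYP-D3(BJ)/def2-SVP in the gas phase for the methyl member, 12.5 kcal/mol, is lower than that for the chloro member, 13.8 kcal/mol. The blind forecast of 2.0 kcal/mol for the gap by which the methyl member would lie below the other, both barriers taken in electronic energy above the separated molecules at ωB97M-V/def2-TZVP//B3LYP-D3(BJ)/def2-SVP in the gas phase, came out 0.7 kcal/mol too large, which counts as a hit. Stated from one member to the other, the barrier in electronic energy above the separated molecules at ωB97M-V/def2-TZVP//B3LYP-D3(BJ)/def2-SVP in the gas phase of the chloro member lies 1.3 kcal/mol above that of the methyl member.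

Next we go to the transition states and take the bonds one at a time. The bond orders are of Wiberg's kind, in the IAO basis and the charges are IAO charges, at B3LYP-D3(BJ)/def2-SVP. The group stands on C6. The bond to ask about is C6-C3, the new bond at that carbon, and its partner is C2-C9. How do the two compare inside each member? C6-C3 is further along than C2-C9 at the transition state of the methyl member, and at the transition state of the chloro member, C2-C9 is less advanced than C6-C3. Ask now how evenly the two bonds move. The synchronicity at the transition state of the chloro member, 0.67, is larger than that at the transition state of the methyl member, 0.60. Then take the carbon that carries the group. The charge on C6 at the transition state of the methyl member, -0.08 e, is more positive than that at the transition state of the chloro member, -0.11 e. Several other quantities come next, all in one sentence. The two members are about the same in the mean share of their change in bond order that the two forming bonds have made, the charge on C2, the charge on C9 and the charge on C3, all at the transition state. Where along the path do these saddle points stand? The transition state is early in both members. And where does the step end, once the ring of the product is closed? The reaction energy in electronic energy between the separate, relaxed molecules of the two sides at ωB97M-V/def2-TZVP//B3LYP-D3(BJ)/def2-SVP in the gas phase for the methyl member, -45.6 kcal/mol, and that for the chloro member, -46.5 kcal/mol, are about the same. Finally, set this pair of barriers beside the first: the barrier in electronic energy above the separated molecules at B3LYP-D3(BJ)/def2-SVP in the gas phase for the methyl member, 5.6 kcal/mol, and that for the chloro member, 6.5 kcal/mol, are about the same.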